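From the labelled reaction `C/[N:1]=[N+:3](\C)[N-:8]c1c(F)c(F)c(F)c(F)c1F.FC(F)(F)[C:4]#[CH:6]>>C[N:1]1[N:3](C)[N:8](c2c(F)c(F)c(F)c(F)c2F)[C:4](C(F)(F)F)=[CH:6]1`, the bonds to be made are N1-C6 and N8-C4, and no bond has to be broken outright. The step drawn here, read from left to right, is a 1,3-dipolar cycloaddition of an azimine to an alkyne. The azimine is an open chain of three nitrogen atoms. N1, at one end of the chain, carries a methyl group, has no formal charge and is joined to N3 by a double bond. N3, the central nitrogen, carries the second methyl group and the formal positive charge. N8, at the other end, carries the formal negative charge and a pentafluorophenyl group, in which the five ring carbons beyond the one attached to N8 each bear a fluorine atom. N3-N8 is drawn as a single bond. The partner is a terminal alkyne with a triple bond between C4 and C6. C4 carries a trifluoromethyl group, and C6 carries a hydrogen atom. The pairing as drawn joins N1, the methyl-bearing end of the chain, to C6, the alkyne carbon with the hydrogen atom. It joins N8, the end with the pentafluorophenyl group, to C4, the alkyne carbon with the trifluoromethyl group. At the saddle point the reacting atoms N1, N3, N8, C4 and C6 form a ring of five atoms. In the product, the new bonds N1-C6 and N8-C4 close a five-membered ring of three nitrogen atoms and two carbon atoms. N1-N3 drops to a single bond, C6-C4 is now a double bond, and N3-N8 is again drawn single. The formal charges are gone from N3 and N8, and every ring atom still bears its original substituent. Gas phase, electronic energies, barriers from the separated molecules; the geometries come from B3LYP-D3(BJ)/def2-SVP. The barrier of this step: 16.0 kcal/mol at M06-2X/def2-TZVP; 15.3 kcal/mol at ωB97M-V/def2-TZVP; the move, -0.7 kcal/mol. That move has a median of -0.9 kcal/mol in its class (255 steps computed alike) and runs from -1.7 kcal/mol to -0.2 kcal/mol in eight of ten: this step lies inside that span. What to allow for on a next step of this class computed alike: 0.8 kcal/mol around the barrier at M06-2X/def2-TZVP with the class's median added, as in eight of ten or more of these steps. Tried on this step: 15.1 kcal/mol expected, 15.3 kcal/mol found at ωB97M-V/def2-TZVP: off by 0.2 kcal/mol, inside the allowance.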